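`CC[CH:1]=[C:3]=O.CC(C(C)C)=[C:2]=[O:7]`

The ketene on the left carries an ethyl group and a hydrogen on C1, and C1 is doubly bonded to C3, which bears its own oxygen. The second ketene has C2 as its central carbon, doubly bonded to O7 on one side and, on the other, to a carbon that bears a methyl and an isopropyl group. The reaction as drawn is `CC[CH:1]=[C:3]=O.CC(C(C)C)=[C:2]=[O:7]>>CC[C@@H:1]1[C:3](=O)[O:7]/[C:2]1=C(/C)C(C)C`.

The step drawn here, read from left to right, is a [2+2] cycloaddition of two ketenes to a 4-alkylidene beta-lactone (the diketene type).

The product as drawn holds a four-membered ring. Read atom by atom, C1 keeps the ethyl group and is joined to C3 and C2. C3 carries the ring carbonyl oxygen and is joined to O7. C2 carries the exocyclic double bond to the carbon with the methyl and isopropyl groups. Two bonds form, C1-C2 and C3-O7. C1-C3 drops to a single bond, and C2-O7 drops to a single bond as well. In what sequence do these changes run, and at what cost?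

From the structures alone one would expect a polarised channel between the two ketenes. The forecaster reasoned that C1 would be the nucleophilic end and that C2 would be the electrophilic site. It reasoned that the approach of C1 to C2 would shift electron density onto O7 as a developing alkoxide-like oxygen, and that C3 would become acylium-like. The forecaster expected O7 to swing toward C3 only once this charge separation had developed. It concluded that C1-C2 should run clearly ahead of C3-O7 along a single concerted path. The forecaster argued that the zwitterionic pair would collapse without a second minimum, so that no intermediate with a barrier of its own should intervene. One transition state should therefore carry the whole step. The forecaster expected that transition state to be central, since the first bond should stand part way formed while the second should still be long. The forecaster thought that the methyl and isopropyl groups would push electron density into the cumulene and make C2 a less willing electrophile, which should raise the barrier. The forecaster expected the ethyl group on C1 to help the attack through mild donation. It judged that a balance of these two effects would fix the height of the barrier.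

Now to the calculated path. Barriers are counted from the complex of the two partners; unless something else is named they are given in electronic energy, in the gas phase, at B3LYP-D3(BJ)/def2-SVP. The bond orders are of Wiberg's kind, in the IAO basis.

How many stages does the path have? The blind forecast that the path would run in one stage holds: the path has a single stage.

Where on the path does the saddle point stand? The transition state lies at 49% of the stretch of the path in which the bonds change. Attention goes to the two new bonds, and at 50% of the stretch of the path in which the bonds change the electronic energy at B3LYP-D3(BJ)/def2-SVP in the gas phase is 21.4 kcal/mol above the complex of the two partners, with C1-C2 at 1.61 Å (bond order 0.77), C3-O7 at 2.44 Å (0.15).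

The step faces a barrier in electronic energy above the complex of the two partners at B3LYP-D3(BJ)/def2-SVP in the gas phase that comes to 21.4 kcal/mol. Beside it stands a barrier in electronic energy above the complex of the two partners at ωB97M-V/def2-TZVP//B3LYP-D3(BJ)/def2-SVP in the gas phase that comes to 22.8 kcal/mol. On the height of the climb, the blind forecast of 25.0 kcal/mol for the barrier in electronic energy above the complex of the two partners at B3LYP-D3(BJ)/def2-SVP in the gas phase came out 3.6 kcal/mol too high.

The blind forecast that the transition state would be central holds: judged by how far the bond changes have come, the transition state is central.

Do the two new bonds change together or one after the other? The forecast that C1-C2 would change before C3-O7 along the path holds: along the path C3-O7 lags behind C1-C2. C1-C2 is further along than C3-O7 at the transition state. In numbers, C1-C2 is half changed at 28% of the stretch of the path in which the bonds change, and C3-O7 is half changed at 72% of that stretch.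

The same two bonds are the thing to read again toward the close of that stretch. At 99% of the stretch of the path in which the bonds change the electronic energy at B3LYP-D3(BJ)/def2-SVP in the gas phase is 8.4 kcal/mol below the complex of the two partners, with C1-C2 at 1.51 Å (bond order 0.96), C3-O7 at 1.42 Å (0.93). At 99% of that stretch the path is not yet at its end: the energy there lies 21.1 kcal/mol above the minimum at the product end of the path. The calculation gives a reaction energy of -29.5 kcal/mol in electronic energy between the minima at the two ends of the path at B3LYP-D3(BJ)/def2-SVP in the gas phase.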